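Read from the drawing `CC(C)(C)/[CH:6]=[C:4](\C)[CH+][CH:5]=[CH2:1]>>CC(C)(C)[C@H:6]1[CH2:1][CH+:5]C=[C:4]1C`, C6 carries a tert-butyl group, its neighbour C4 carries a methyl group, and C1 is a bare methylene end. C5 stands next to C1 and bears one hydrogen. In the reactant, the formal positive charge sits on the unlabelled carbon between C4 and C5; in the product it sits on C5. The new bond is C1-C6, which joins the two ends of the chain. C1-C5 drops to a single bond, C4-C6 drops to a single bond, and the bond from C4 to the unlabelled carbon between C4 and C5 rises to a double bond. The product holds a five-membered ring, with the tert-butyl and methyl groups on adjacent ring atoms. As drawn, from left to right, this step is a 4 pi electrocyclic ring closure of a pentadienyl cation.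

How high is the barrier to this closure? How does that height respond when the same structures are scored at other levels of theory, and what becomes of it in a continuum of toluene or acetonitrile? Where does the step end in energy?

What follows is electronic energy at ωB97M-V/def2-TZVP on geometries from B3LYP-D3(BJ)/def2-SVP in the gas phase wherever nothing else is named, with each barrier counted from the reactant at its lowest located minimum. The closure of the cation then has a barrier in electronic energy above the reactant at its lowest located minimum at ωB97M-V/def2-TZVP//B3LYP-D3(BJ)/def2-SVP in the gas phase that comes to 6.7 kcal/mol. The saddle point and both minima can be kept fixed while the energy method alone is exchanged. The barrier in electronic energy above the reactant at its lowest located minimum in the gas phase, always with the saddle point and the minima on both sides as optimised at B3LYP-D3(BJ)/def2-SVP, comes to 8.7 kcal/mol at B3LYP-D3(BJ)/def2-SVP, 8.4 kcal/mol at B3LYP-D3(BJ)/6-31G(d), 6.9 kcal/mol at PBE0-D3(BJ)/def2-TZVP, 7.5 kcal/mol at ωB97X-D/def2-SVP and 6.7 kcal/mol at ωB97M-V/def2-TZVP. Three shifts can be read against the level that produced the geometries. In the first comparison, set against B3LYP-D3(BJ)/def2-SVP, B3LYP-D3(BJ)/6-31G(d)//B3LYP-D3(BJ)/def2-SVP moves the barrier, counted from the reactant at its lowest located minimum, by 0.3 kcal/mol, which counts as about the same, both in electronic energy in the gas phase. In the second comparison, set against B3LYP-D3(BJ)/def2-SVP, ωB97X-D/def2-SVP//B3LYP-D3(BJ)/def2-SVP lowers the barrier, counted from the reactant at its lowest located minimum, by 1.2 kcal/mol, both in electronic energy in the gas phase. In the third comparison, set against B3LYP-D3(BJ)/def2-SVP, PBE0-D3(BJ)/def2-TZVP//B3LYP-D3(BJ)/def2-SVP lowers the barrier, counted from the reactant at its lowest located minimum, by 1.8 kcal/mol, both in electronic energy in the gas phase.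

The medium comes next, beginning with toluene. In one continuum treatment, going from the gas phase to a conductor-like polarizable continuum model of toluene at B3LYP-D3(BJ)/def2-SVP, in electronic energy, moves the barrier, counted from the reactant at its lowest located minimum, by 0.9 kcal/mol, which counts as about the same. In the other treatment, going from the gas phase to the SMD (solvation model based on density) continuum model of toluene at B3LYP-D3(BJ)/def2-SVP, in electronic energy, lowers the barrier, counted from the reactant at its lowest located minimum, by 1.2 kcal/mol. Acetonitrile is then treated in the same two ways. In the first of them, going from the gas phase to a conductor-like polarizable continuum model of acetonitrile at B3LYP-D3(BJ)/def2-SVP, in electronic energy, lowers the barrier, counted from the reactant at its lowest located minimum, by 1.5 kcal/mol. In the second, going from the gas phase to the SMD (solvation model based on density) continuum model of acetonitrile at B3LYP-D3(BJ)/def2-SVP, in electronic energy, lowers the barrier, counted from the reactant at its lowest located minimum, by 2.0 kcal/mol.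

That leaves the end of the path, the ring cation. The closure has a reaction energy in electronic energy between the minima at the two ends of the path at B3LYP-D3(BJ)/def2-SVP in the gas phase that comes to -24.8 kcal/mol. It has a reaction energy in electronic energy between the minima at the two ends of the path at ωB97M-V/def2-TZVP//B3LYP-D3(BJ)/def2-SVP in the gas phase that comes to -28.8 kcal/mol.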